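`C[C:1](=[S:8])[O:9][c:7]1cccc(-c2ccccc2F)c1`

Start with two bonds, C7-S8 and C7-O9, and read them off this drawing: `C[C:1](=[S:8])[O:9][c:7]1cccc(-c2ccccc2F)c1>>C[C:1]([S:8][c:7]1cccc(-c2ccccc2F)c1)=[O:9]`. C7-S8 forms and C7-O9 breaks. As drawn, from left to right, this step is a 1,3 shift of an aryl group from oxygen to sulfur in O-aryl thiono compounds.

Now look at what sits around those atoms. C7 is a carbon of a benzene ring, and that ring carries a second benzene ring meta to C7, with a fluorine atom on the carbon next to the link. C1 bears a methyl group and stands bonded to both S8 and O9 at each end of the drawing. Between the two drawings, O9-C1 rises to a double bond and C1-S8 drops to a single bond.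

So what should you ask? How many stages does the path have? How long are the two reacting bonds at the transition state? How far has each one come, and which has come further? And how does charge move between the two heteroatoms?

Take the shape of the path: the path runs in one stage. At its top you find 2.30 Å for C7-S8 and 1.88 Å for C7-O9 at the transition state. For scale, the path begins with C7-O9 measuring 1.39 Å at the reactant end of the path and closes with C7-S8 measuring 1.78 Å at the product end of the path.

To compare the bonds, you need a measure: bond orders are Wiberg bond orders in the IAO basis and charges are IAO charges, at B3LYP-D3(BJ)/def2-SVP. The transition state has a bond order of 0.53 for C7-S8 at the transition state and a bond order of 0.43 for C7-O9. Around C1, you read a bond order of 1.49 for O9-C1 and a bond order of 1.37 for C1-S8. So which bond has come further? At the transition state, C7-O9 and C7-S8 are about equally far along: C7-S8 stands at 52% of its change in bond order at the transition state, and C7-O9 stands at 55% of its change in bond order. And where does that place the top of the path? The transition state is central.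

What about the charges? On the sulfur side you have S8 with a charge of -0.15 e at the reactant end of the path beside S8 with a charge of -0.05 e at the transition state. On the oxygen side you have O9 with a charge of -0.28 e at the reactant end of the path beside O9 with a charge of -0.35 e at the transition state.

How high is the climb, then? The level is ωB97M-V/def2-TZVP//B3LYP-D3(BJ)/def2-SVP in the gas phase, the energies are given in free energy (harmonic, 1 M) and a barrier is counted from the minimum at the reactant end of the path, unless something else is named. In the calculation, keeping the structures of the saddle point and of the minima on both sides as B3LYP-D3(BJ)/def2-SVP gave them, the barrier in free energy (harmonic, 1 M) above the minimum at the reactant end of the path in the gas phase is 40.4 kcal/mol at B3LYP-D3(BJ)/def2-SVP, 38.1 kcal/mol at B3LYP-D3(BJ)/def2-TZVP, 44.9 kcal/mol at M06-2X/def2-TZVP, 44.6 kcal/mol at ωB97X-D/def2-SVP and 42.1 kcal/mol at ωB97M-V/def2-TZVP.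

Does a polar continuum change the picture? Here, the barrier, counted from the reactant at its lowest located minimum, moves by 0.6 kcal/mol on the way from the gas phase into the SMD (solvation model based on density) continuum model of acetonitrile, at B3LYP-D3(BJ)/def2-SVP, in electronic energy: the two values count as about the same.

And where does the step end? You arrive at a reaction energy of -12.6 kcal/mol at ωB97M-V/def2-TZVP//B3LYP-D3(BJ)/def2-SVP in the gas phase, in free energy (harmonic, 1 M), between the minima at the two ends of the path.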